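In the reaction `COC(=O)[C@:8]12[C@@H](C)[C@H](OC)[C@H:2]([CH:1]=[CH:4]1)[O:9][C:3]2=O>>COC(=O)[C:8]1=[CH:4][CH:1]=[CH:2][C@@H](OC)[C@@H]1C.O=[C:3]=[O:9]`, which bonds change, and what barrier do two calculations on one set of geometries give for the step?

In the reactant, C8 is a quaternary bridgehead carbon: it carries the methyl ester group and is joined to the lactone carbonyl carbon C3, to the alkene carbon C4 and to a ring carbon bearing a methyl group. C2, the opposite bridgehead, carries one hydrogen and is joined to the lactone oxygen O9, to the alkene carbon C1 and to a ring carbon bearing a methoxy group. The step drawn here, read from left to right, is a retro-Diels-Alder loss of carbon dioxide from the bicyclic adduct of a 2-pyrone and an alkene.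

Three two-atom bridges link C8 and C2: the alkene carbons C4 and C1, the lactone atoms C3 and O9, and the ring carbons bearing the methyl and methoxy groups. Two bonds break, C8-C3 and C2-O9. C3, O9 and the carbonyl oxygen on C3 leave as carbon dioxide, in which O9-C3 rises to a double bond. In the six-membered carbocycle that remains, C8-C4 and C1-C2 rise to double bonds and C4-C1 drops to a single bond. C8 now bears the ester group on a ring double bond, and C4, C1 and C2 each carry one hydrogen on a ring double bond.

Electronic energies in the gas phase, barriers from the reactant at its lowest located minimum; both levels on geometries from B3LYP-D3(BJ)/def2-SVP. At B3LYP-D3(BJ)/def2-SVP this step's barrier is 29.6 kcal/mol, at B3LYP-D3(BJ)/def2-TZVP 27.5 kcal/mol: a move by -2.1 kcal/mol. Of its class 244 steps are computed alike: for them that move has a median of -2.4 kcal/mol, and eight of ten lie between -3.0 kcal/mol and -1.9 kcal/mol: this step lies inside that span. What to allow for on a next step of this class computed alike: 0.6 kcal/mol around the barrier at B3LYP-D3(BJ)/def2-SVP with the class's median added, as in eight of ten or more of these steps. This step's own barriers, 29.6 kcal/mol at B3LYP-D3(BJ)/def2-SVP and 27.5 kcal/mol at B3LYP-D3(BJ)/def2-TZVP, differ by 2.1 kcal/mol; adding the median gives 27.2 kcal/mol and leaves 0.3 kcal/mol: within the allowance. The 244 steps counted include this step. This step's barrier is better taken from ωB97M-V/def2-TZVP, which on the same geometries gives 37.1 kcal/mol.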